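The forecaster could see the drawn structures and which bonds change, and it could see no number from the calculation. The step as drawn runs `CO[C:6]1=[C:3](C=O)[CH2:1][N:4]=[N:2][CH2:7]1>>CO[C:6]([C:3](C=O)=[CH2:1])=[CH2:7].[N:4]#[N:2]`. As drawn, from left to right, this step is a retro-Diels-Alder loss of dinitrogen from a 3,6-dihydropyridazine to a diene.

Reading the left side, the ring has six atoms: C1, C3, C6, C7, N2 and N4. N2 and N4 are joined by a double bond, and C3 and C6 are joined by another. C3 carries the formyl group, and C6 carries the methoxy group. C1 and C7 are methylene carbons, each tied to one nitrogen of the ring. On the right side the nitrogen pair has left as dinitrogen, and the four carbons remain as an open chain. Two bonds break, C1-N4 and C7-N2. C3-C6 drops to a single bond, while C1-C3 and C6-C7 each rise to a double bond. N2-N4 ends as the triple bond of dinitrogen. The formyl group and the methoxy group stay on C3 and C6. The question is how much of this has happened at the top of the climb, and how high that climb is.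

The forecaster reasoned that the release of a molecule as stable as dinitrogen would drive the step hard. It concluded that the saddle point should come early and should still look like the ring. The forecaster expected both breaking bonds to stretch past a normal single bond without coming apart. It thought that the formyl group should make C1-N4 somewhat easier to stretch. The forecaster argued that the methoxy group would donate into the forming diene and loosen the C7 end. It expected C1-N4 to stay a little shorter than C7-N2. The forecaster reasoned that rings of this type would lose dinitrogen under mild heating, and it inferred its barrier from that.

The calculation finds a saddle point with a single imaginary frequency of 407i cm-1. The path has a single stage. Take C1-N4. The optimised reactant has C1-N4 at 1.49 Å at the reactant end of the path; next comes C1-N4 at 1.67 Å at the transition state. The forecast of 2.12 Å for C1-N4 is 0.45 Å longer than the calculated value. On the other side of the ring, the computed structures give C7-N2 at 1.52 Å at the reactant end of the path and then C7-N2 at 2.02 Å at the transition state. The forecast of 2.22 Å for C7-N2 is 0.20 Å longer than the calculated value. C7-N2 at the transition state, 2.02 Å, is longer than C1-N4, 1.67 Å.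

Lengths are one measure of the change in these bonds, and bond orders are another. By bond order is meant the Wiberg bond order in the IAO basis, by charge the IAO charge, at B3LYP-D3(BJ)/def2-SVP. The two breaking bonds carry a bond order of 0.70 for C1-N4 at the transition state and a bond order of 0.49 for C7-N2. The carbon chain has a bond order of 1.18 for C1-C3, a bond order of 1.31 for C6-C7 and a bond order of 1.37 for C3-C6. The nitrogen pair has a bond order of 2.37 for N2-N4. C1-N4 stands at 28% of its change in bond order, and C7-N2 stands at 48% of its change in bond order. The two breaking bonds have made 38% of their change in bond order on average. The blind forecast that the transition state would be early holds: the saddle point is early.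

That leaves the energy of the step. Barriers are counted from the minimum at the reactant end of the path; unless something else is named they are given in free energy (harmonic, 1 M), in the gas phase, at ωB97M-V/def2-TZVP//B3LYP-D3(BJ)/def2-SVP. From end to end the step has a -44.9 kcal/mol reaction energy in free energy (harmonic, 1 M) between the minima at the two ends of the path at ωB97M-V/def2-TZVP//B3LYP-D3(BJ)/def2-SVP in the gas phase. The climb to the saddle point comes next. Keeping the structures of the saddle point and of the minima on both sides as B3LYP-D3(BJ)/def2-SVP gave them, the barrier in free energy (harmonic, 1 M) above the minimum at the reactant end of the path in the gas phase is 8.1 kcal/mol at B3LYP-D3(BJ)/def2-SVP, 7.7 kcal/mol at B3LYP-D3(BJ)/6-31G(d), 6.7 kcal/mol at B3LYP-D3(BJ)/def2-TZVP, 12.6 kcal/mol at ωB97X-D/def2-TZVP and 11.8 kcal/mol at ωB97M-V/def2-TZVP. The blind forecast of 27.0 kcal/mol for the barrier in free energy (harmonic, 1 M) above the minimum at the reactant end of the path at ωB97M-V/def2-TZVP//B3LYP-D3(BJ)/def2-SVP in the gas phase lies 15.2 kcal/mol over the calculated value.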